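I start with the drawing: `CC(=O)/[CH:5]=[CH:2]/[CH:8]=[CH2:4].c1coc(C[CH:3]=[O:9])c1>>CC(=O)[C@H:5]1[CH:2]=[CH:8][CH2:4][C@@H:3](Cc2ccco2)[O:9]1`. The acetyl group sits on C5, one end of the chain C5, C2, C8, C4. C3 is the aldehyde carbon and O9 is its oxygen. Next to C3 stands a methylene, and that methylene carries the 2-furyl ring. Now the second aldehyde: `CCOC[CH:3]=[O:9]`. It has the methylene next to C3 as well, but an ethoxy group sits on it. The other molecule, `[CH2:4]=[CH:8]/[CH:2]=[CH:5]/C(C)=O`, stays the same in both members. The one change therefore sits next to a reacting atom, and not on one. Two bonds form: C4-C3 and C5-O9.

What could one foresee from this? The forecaster reasoned that O9 would act as the donor toward C5. It reasoned that a richer O9 should help. The ether oxygen of the ethoxy member was thought to drain density from the carbonyl. The forecaster pictured the furan ring in a stacked contact over the other molecule. That contact should lower the transition state of the 2-furyl member. The forecaster expected both effects to give the 2-furyl member the lower barrier. It expected the methylene to insulate the group and guessed a figure for the gap.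

Unless something else is named, an energy here is an electronic energy at ωB97M-V/def2-TZVP on geometries from B3LYP-D3(BJ)/def2-SVP in the gas phase and a barrier is counted from the separated molecules. The blind forecast that the 2-furyl member would have the lower barrier holds: the barrier in electronic energy above the separated molecules at ωB97M-V/def2-TZVP//B3LYP-D3(BJ)/def2-SVP in the gas phase for the 2-furyl member, 23.0 kcal/mol, is lower than that for the ethoxy member, 24.2 kcal/mol. On the gap itself, the blind forecast of 1.5 kcal/mol for the gap by which the 2-furyl member would lie below the other, both barriers taken in electronic energy above the separated molecules at ωB97M-V/def2-TZVP//B3LYP-D3(BJ)/def2-SVP in the gas phase, came out 0.3 kcal/mol too large, which counts as a hit. In the calculation, the barrier in electronic energy above the separated molecules at ωB97M-V/def2-TZVP//B3LYP-D3(BJ)/def2-SVP in the gas phase of the ethoxy member lies 1.2 kcal/mol above that of the 2-furyl member.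

Now I look at each transition state. The bond orders are of Wiberg's kind, in the IAO basis and the charges are IAO charges, at B3LYP-D3(BJ)/def2-SVP. I take C4-C3 now, the bond at the carbon beside the changed methylene, and I set C5-O9 against it. At the transition state of the 2-furyl member, C4-C3 is further along than C5-O9. At the transition state of the ethoxy member, C4-C3 is further along than C5-O9.

Next I put the two members side by side, atom by atom. The two members are about the same in the C4-C3 distance, the C5-O9 distance, the charge on C4, the charge on C5, the charge on C3 and the charge on O9, all at the transition state.

Where on the path does the saddle point stand? The transition state is central in both members.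

Then I go to the end of the step. The products are `CC(=O)[C@H]1C=CC[C@@H](Cc2ccco2)O1` and `CCOC[C@@H]1CC=C[C@H](C(C)=O)O1`. The reaction energy in electronic energy between the separate, relaxed molecules of the two sides at ωB97M-V/def2-TZVP//B3LYP-D3(BJ)/def2-SVP in the gas phase for the 2-furyl member, -27.9 kcal/mol, is lower than that for the ethoxy member, -26.6 kcal/mol.

One pair of barriers remains, taken on the level of the geometries. The barrier in electronic energy above the separated molecules at B3LYP-D3(BJ)/def2-SVP in the gas phase for the 2-furyl member, 18.1 kcal/mol, and that for the ethoxy member, 18.1 kcal/mol, are about the same.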